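The bonds that have to be made and broken in `C[C:2]([CH-:8][N+:5](C1OCCO1)=[CH2:9])=[C:7](C)[CH3:6]>>C/[C:2](=[CH:8]/[N:5](C1OCCO1)[CH3:9])[C:7](C)=[CH2:6]` are H6-C9, which forms, and H6-C6, which breaks. The step drawn here, read from left to right, is a [1,6] shift of hydrogen from a methyl group, cis to the dipole on the far carbon of the vinyl group, to the methylene end of a vinyl azomethine ylide, giving an N-methyl-1-aminodiene. In the reactant, N5 carries the formal positive charge and C8 the formal negative charge. N5 is double-bonded to C9, a methylene end with two hydrogens, and single-bonded to C8. Its third substituent is a five-membered ring of three carbons and two oxygens, attached through the carbon that stands between the two oxygens. C8 bears one hydrogen and is joined to C2, which carries a methyl group and is double-bonded to C7. C7 carries two methyl groups, and one of them is C6, the carbon that holds H6. In the product, N5-C9 drops to a single bond, C2-C8 rises to a double bond, C7-C2 drops to a single bond and C6-C7 rises to a double bond. The formal charges are gone: C9 is now a methyl group on a neutral N5, and C6 is a methylene end on C7. In this class one molecule passes through the saddle point; its barriers here are measured from the reactant at its lowest located minimum, at B3LYP-D3(BJ)/def2-SVP, gas phase, on that level's own geometries and harmonic frequencies. Vibrations keep half a quantum each even at absolute zero: the zero-point energy; its change on the way to the saddle point goes into the barrier. This step shows 2.8 kcal/mol as electronic barrier and 1.2 kcal/mol with zero-point energy, hence a correction of -1.6 kcal/mol. The median of the corrections over 127 counted steps of this class is -1.6 kcal/mol; between -2.1 kcal/mol and -1.2 kcal/mol lie four of five; the step told here lies inside that range. The electronic barrier of a further step, lowered by 1.6 kcal/mol, estimates the barrier with zero-point energy; the margin, 0.5 kcal/mol, was enough for at least four in five counted steps. 2.8 kcal/mol less 1.6 kcal/mol leaves 1.2 kcal/mol; computed: 1.2 kcal/mol; the gap, 0.0 kcal/mol, lies inside the margin.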